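Which bonds have to break in `O=[c:6]1[o:4][c:5](-c2ccccc2)[n:8][n:1]1C(F)(F)F>>O=[C:6]=[O:4].FC(F)(F)[N-:1][N+:8]#[C:5]c1ccccc1`, and what does each labelled atom carry on either side of the arrow?

The step drawn here, read from left to right, is a loss of carbon dioxide from a 1,3,4-oxadiazol-2(3H)-one to a nitrile imine. Two bonds have to break, C5-O4 and N1-C6, and no new pair of atoms becomes bonded. The reactant `O=[c:6]1[o:4][c:5](-c2ccccc2)[n:8][n:1]1C(F)(F)F` is a five-membered ring of two carbons, two neighbouring nitrogens and one oxygen, and it is drawn with no formal charges. Let us go round it by the labels. C6 is the carbonyl carbon: it carries an oxygen outside the ring and is joined to O4 and N1. O4 links C6 to C5. C5 carries the phenyl group and is joined to O4 and N8. N8 has no substituent and stands between C5 and N1. N1 carries the trifluoromethyl group and is bonded to N8 and C6.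

Cutting C5-O4 and N1-C6 opens the ring into two fragments. One holds C6, O4 and the carbonyl oxygen; the other holds C5, N8 and N1 with their groups. In the first, `O=[C:6]=[O:4]`, C6-O4 rises to a double bond, and C6 now bears two doubly bonded oxygens. In the second, `FC(F)(F)[N-:1][N+:8]#[C:5]c1ccccc1`, C5-N8 is drawn as a triple bond, C5 bears the phenyl group, N8 bears the formal positive charge, and N1, with its trifluoromethyl group, bears the formal negative charge.

Geometries from B3LYP-D3(BJ)/def2-SVP; on them electronic energies in the gas phase, barriers from the reactant at its lowest located minimum. From B3LYP-D3(BJ)/def2-SVP to B3LYP-D3(BJ)/def2-TZVP this step's barrier goes from 49.6 kcal/mol to 45.4 kcal/mol: by -4.2 kcal/mol. Of its class 35 steps are computed alike: for them that move has a median of -2.8 kcal/mol, and eight of ten lie between -3.3 kcal/mol and -2.5 kcal/mol: this step lies under the lower end of that span. Add the class's median to a barrier at B3LYP-D3(BJ)/def2-SVP: in eight of ten or more of these steps the sum lay within 0.5 kcal/mol of the barrier at B3LYP-D3(BJ)/def2-TZVP; on a next step of the class allow for as much. For this step the sum is 46.8 kcal/mol and the barrier at B3LYP-D3(BJ)/def2-TZVP 45.4 kcal/mol: 1.4 kcal/mol apart, outside the allowance. With the geometries unchanged, a better level, ωB97M-V/def2-TZVP, gives this step a barrier of 54.2 kcal/mol.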